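Notes to self: at the saddle point of `[CH:2]#[N+:1][O-:5].FC(F)(F)/[N:3]=[CH:9]/c1ccccc1>>FC(F)(F)[N:3]1[CH:2]=[N:1][O:5][C@H:9]1c1ccccc1`, five atoms make up the ring in which the bonds change, namely C2, N1, O5, C9 and N3.

The step drawn here, read from left to right, is a 1,3-dipolar cycloaddition of a nitrile oxide to an imine.

The nitrile oxide is the parent one, a linear chain of three heavy atoms. C2 is its carbon end and carries one hydrogen and no other substituent. A triple bond joins C2 to N1. N1 bears the formal positive charge, and O5, at the other end of the chain, bears the formal negative charge. The bond between N1 and O5 is drawn single.

The imine has a double bond between N3 and C9. N3 carries a trifluoromethyl group, and its nitrogen has no hydrogen. C9 carries a phenyl group and one hydrogen.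

Two bonds form, and each joins one molecule to the other. C2-N3 forms between the carbon end of the nitrile oxide and the imine nitrogen. O5-C9 forms between the oxygen end of the nitrile oxide and the imine carbon. C2-N1 drops to a double bond. N3-C9 drops to a single bond. N1-O5 is drawn single on both sides of the arrow.

What is new in the product is a five-membered ring holding both new bonds, with one double bond, between C2 and N1. C2 keeps its hydrogen. N3 now bears the trifluoromethyl group and two ring bonds. C9 is now a stereocentre, drawn as one configuration, bearing the phenyl group, its hydrogen, O5 and N3. N1 and O5 carry no formal charge in the product.

In this class two molecules meet at the saddle point; level, geometries and harmonic frequencies: B3LYP-D3(BJ)/def2-SVP; ideal gases, 298.15 K, 1 atm each; barriers count from the separated molecules. From electronic to Gibbs free energy a barrier adds three changes: zero-point energy, thermal enthalpy, and entropy times minus the temperature. In electronic energy 9.5 kcal/mol, in free energy 22.1 kcal/mol: this reaction's correction comes to +12.6 kcal/mol. By itself the entropy term is +12.4 kcal/mol: two molecules that moved freely are one unit at the saddle point, and that motion is now vibration. In the 57 reactions counted for this class the median correction is +13.4 kcal/mol, four in five from +11.7 kcal/mol to +14.5 kcal/mol; here it lies inside that range. For a further reaction of the class: its electronic barrier plus 13.4 kcal/mol, margin 1.7 kcal/mol: enough in at least four of five counted reactions. Here: 9.5 kcal/mol plus 13.4 kcal/mol makes 22.9 kcal/mol, against 22.1 kcal/mol computed: 0.8 kcal/mol apart, inside the margin.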